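Begin with the drawing, `C[C@@H:9]([NH:7]N)[CH2:6][OH:1]>>C[C@H:9]([OH:1])[CH2:6][NH:7]N`. On the left, C9 carries a methyl group and the hydrazinyl nitrogen N7, and its neighbour C6 is a methylene carbon bearing the hydroxyl oxygen O1. On the right the two heteroatoms have traded places: O1 sits on C9 and N7 sits on C6. The methyl group stays on C9, N7 keeps its second nitrogen, and C9 is a stereocentre on both sides of the arrow. So what has to change? C6-O1 breaks and C9-N7 breaks; C6-N7 forms and C9-O1 forms. The reacting atoms make a ring of four atoms at the transition state.

What should these structures lead you to expect? The forecaster reasoned that no acid, base or charge would assist this exchange. It expected severe loss of bonding around the transition state. Reactant and product should be of comparable stability, so the forecaster expected a central transition state. The forecaster reasoned that oxygen would have to lift off C6 before it could reach C9. So C6-O1 should change before C9-O1. The forecaster pictured a path in two stages, with nitrogen moving in the first and oxygen in the second.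

Now follow the path in the calculation. Unless something else is named, an energy here is an electronic energy at B3LYP-D3(BJ)/def2-SVP in the gas phase, and a barrier is counted from the minimum at the reactant end of the path. By bond order is meant the Wiberg bond order in the IAO basis. Watch C6 and C9: 1% into the stretch of the path in which the bonds change, the electronic energy at B3LYP-D3(BJ)/def2-SVP in the gas phase stands at 26.0 kcal/mol above the minimum at the reactant end of the path; C6-N7 is 2.17 Å long (bond order 0.07), C9-O1 is 2.38 Å long (0.02), C6-O1 is 1.62 Å long (0.87), C9-N7 is 1.50 Å long (0.94).

Where does the transition state lie? The transition state lies at 50% of the stretch of the path in which the bonds change. The blind forecast that the transition state would be central holds: judged by how far the bond changes have come at the transition state, 50% on average (under 40% early, over 60% late), the transition state is central; the per cent of the stretch says where it lies on the way, which is another measure.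

How high does that saddle stand? The calculation gives a barrier in electronic energy above the minimum at the reactant end of the path at ωB97M-V/def2-TZVP//B3LYP-D3(BJ)/def2-SVP in the gas phase that comes to 90.6 kcal/mol. Beside it stands a barrier in electronic energy above the minimum at the reactant end of the path at B3LYP-D3(BJ)/def2-SVP in the gas phase that comes to 92.6 kcal/mol. The blind forecast of 60.0 kcal/mol for the barrier in electronic energy above the minimum at the reactant end of the path at B3LYP-D3(BJ)/def2-SVP in the gas phase came out 32.6 kcal/mol too low.

Do the two bonds at O1 change together or one after the other? The blind forecast that C6-O1 would change before C9-O1 along the path holds: along the path C6-O1 changes before C9-O1. C6-O1 is half changed at 35% of the stretch of the path in which the bonds change, and C9-O1 is half changed at 67% of that stretch.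

And how do the two bonds at C6 stand at the saddle? At the transition state, C6-N7 is less advanced than C6-O1. What about the two bonds at C9? C9-N7 is further along than C9-O1 at the transition state.

Then the shape of the whole passage. The blind forecast that the path would run in two stages does not hold: the path runs in one stage.

Now look at C6-N7 and C9-O1. 99% into the stretch of the path in which the bonds change, the electronic energy at B3LYP-D3(BJ)/def2-SVP in the gas phase stands at 29.7 kcal/mol above the minimum at the reactant end of the path; C6-N7 is 1.46 Å long (bond order 0.97), C9-O1 is 1.69 Å long (0.84), C6-O1 is 2.35 Å long (0.02), C9-N7 is 2.21 Å long (0.05). At 99% of that stretch the path is not yet at its end: the energy there lies 30.7 kcal/mol above the minimum at the product end of the path. The step carries a -1.0 kcal/mol reaction energy in electronic energy between the minima at the two ends of the path at B3LYP-D3(BJ)/def2-SVP in the gas phase.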